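`Fc1ccc([C:6]2=[C:10](Cl)[C:2](=[O:5])[C:3](=[O:1])[O:8]2)cc1>>[O+:1]#[C-:3].Fc1ccc([C:6](=[O:8])[C:10](Cl)=[C:2]=[O:5])cc1`

`Cl[C:6]1=[C:10](Cl)[C:2](=[O:5])[C:3](=[O:1])[O:8]1>>[O+:1]#[C-:3].Cl[C:6](=[O:8])[C:10](Cl)=[C:2]=[O:5]`

Read from left to right, both reactions drawn here are of one class: each is a loss of carbon monoxide from a furan-2,3-dione to an alpha-oxoketene.

The ring is the same in the 4-fluorophenyl member and the chloro member: five atoms, running C6, C10, C2, C3, O8 and back to C6. In both, C10-C6 is the ring double bond and C10 carries a chlorine. C2 is a ketone carbon with its oxygen O5. C3 is a carbonyl carbon with its oxygen O1, and it is tied through the ring oxygen O8 to C6, giving a cyclic ester.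

Two bonds break in both reactions: O8-C3 and C3-C2. C3 is cut out of the ring and leaves with O1 as carbon monoxide, C3-O1 rising to a triple bond, and the ring opens to a chain. O8 stays on C6, and O8-C6 rises to a double bond, a new carbonyl. C10-C6 drops to a single bond. C2-C10 rises to a double bond, and C2 with O5 forms the ketene end of the chain. C10 keeps its chlorine.

The one group that differs sits on C6: a 4-fluorophenyl ring in the 4-fluorophenyl member, a chlorine in the chloro member. C6 neither forms nor breaks a bond as drawn. It is the ring neighbour of O8, the atom that parts from C3, and both of its ring bonds change between single and double. The 4-fluorophenyl member gives carbon monoxide and a ketene whose C6 carbonyl is an aryl ketone. The chloro member gives carbon monoxide and a ketene whose C6 carbonyl is an acid chloride.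

Either member's barrier starts from the reactant at its lowest located minimum; the numbers compared are electronic energies in the gas phase; one set of geometries, from B3LYP-D3(BJ)/def2-SVP, serves both levels; two barriers that lie 1.0 kcal/mol or less apart count as too close to call.

For the 4-fluorophenyl member the barrier at B3LYP-D3(BJ)/def2-SVP is 35.4 kcal/mol, for the chloro member it is 21.6 kcal/mol; the chloro member's is the lower by 13.8 kcal/mol.

The 4-fluorophenyl member's barrier stands at 33.0 kcal/mol and the chloro member's at 22.4 kcal/mol at ωB97M-V/def2-TZVP; the gap is 10.6 kcal/mol, and the lower barrier is the chloro member's.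

The barriers move by -2.4 kcal/mol for the 4-fluorophenyl member and by +0.8 kcal/mol for the chloro member between B3LYP-D3(BJ)/def2-SVP and ωB97M-V/def2-TZVP; the gap between the two, counted as the chloro member's barrier less the 4-fluorophenyl member's, changes from -13.8 kcal/mol to -10.6 kcal/mol, by 3.2 kcal/mol.

Taking the counted pairs of the class together, 345 pairs of 238 reactions, a gap moves by 0.5 kcal/mol in the median where a barrier moves by 0.7 kcal/mol (sizes alone), and by 1.9 kcal/mol or less in eight pairs of ten; 196 of the pairs have a gap that is called at B3LYP-D3(BJ)/def2-SVP: at ωB97M-V/def2-TZVP the order is kept in 171 of these, turned round in 2 and too close to call in 23; this pair is one of those counted.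

If a further pair of this class is in question, the gap at B3LYP-D3(BJ)/def2-SVP carries over to ωB97M-V/def2-TZVP as it is, within 1.9 kcal/mol in eight cases of ten; a barrier by itself moves by 0.7 kcal/mol in the median, more than a gap (0.5 kcal/mol) but less than twice as far; these numbers leave aside how near either level comes to the truth.

For this pair the gap's move is 3.2 kcal/mol: beyond the 1.9 kcal/mol of eight in ten; the chloro member has the lower barrier at B3LYP-D3(BJ)/def2-SVP and at ωB97M-V/def2-TZVP alike: the order holds.

How often such an estimate holds was counted on some computed cases of the class; for further cases it may hold less often.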